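How high is the barrier for this bromofuran and this imine, and how does the number differ from one level of theory to another?

Start with the drawing, before any number: `Br[c:5]1[cH:2][cH:9]o[cH:6]1.C/[N:1]=[CH:3]/c1ccco1>>C[N:1]1[C@H:9]2O[C@H:6]([C:5](Br)=[CH:2]2)[C@@H:3]1c1ccco1`. In the furan on the left, C5 carries the bromine atom. C6 stands next to C5 and is bonded to the ring oxygen. C9 is the other carbon on that oxygen, and C2, with its hydrogen, lies between C5 and C9. In the partner, N1 carries a methyl group, and C3 carries a hydrogen and a second furan ring. N1 and C3 are joined by a double bond.

Two bonds form: C6-C3 and C9-N1. C3-N1 drops to a single bond. In the bromofuran ring, C6-C5 and C2-C9 drop to single bonds, and C5-C2 rises to a double bond. In the product, the ring oxygen bridges C6 and C9. The step drawn here, read from left to right, is a hetero-Diels-Alder reaction of a diene with a heterodienophile.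

The transition state is endo, and in it the reacting atoms form a ring of six atoms. This saddle point and the minima on both sides were optimised at B3LYP-D3(BJ)/def2-SVP, the geometry's own level. Each other level here is a single point on those geometries.

Three questions are open. How high is the saddle point at the geometry's own level? What does each other level give on the same structures? On which side of zero does the reaction energy come out each time?

One convention for what comes next: unless the sentence names something else, read every energy as electronic energy at B3LYP-D3(BJ)/def2-SVP in the gas phase and every barrier as measured from the separated molecules. The optimised structures give a 24.6 kcal/mol barrier in electronic energy above the separated molecules at B3LYP-D3(BJ)/def2-SVP in the gas phase. The reaction itself comes out as a 0.4 kcal/mol reaction energy in electronic energy between the separate, relaxed molecules of the two sides at B3LYP-D3(BJ)/def2-SVP in the gas phase.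

Next comes a single point on those same structures. Here the saddle point carries a 28.4 kcal/mol barrier in electronic energy above the separated molecules at M06-2X/def2-TZVP//B3LYP-D3(BJ)/def2-SVP in the gas phase. For the reaction, the calculation has a -1.3 kcal/mol reaction energy in electronic energy between the separate, relaxed molecules of the two sides at M06-2X/def2-TZVP//B3LYP-D3(BJ)/def2-SVP in the gas phase. In electronic energy in the gas phase, the change from B3LYP-D3(BJ)/def2-SVP to M06-2X/def2-TZVP//B3LYP-D3(BJ)/def2-SVP raises the barrier, counted from the separated molecules, by 3.8 kcal/mol.

One more single point remains, again on the same structures. The saddle point now carries a 28.5 kcal/mol barrier in electronic energy above the separated molecules at ωB97M-V/def2-TZVP//B3LYP-D3(BJ)/def2-SVP in the gas phase. The reaction itself comes out as a -4.8 kcal/mol reaction energy in electronic energy between the separate, relaxed molecules of the two sides at ωB97M-V/def2-TZVP//B3LYP-D3(BJ)/def2-SVP in the gas phase. In electronic energy in the gas phase, the change from B3LYP-D3(BJ)/def2-SVP to ωB97M-V/def2-TZVP//B3LYP-D3(BJ)/def2-SVP raises the barrier, counted from the separated molecules, by 3.9 kcal/mol.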